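I start with the drawings. `N/[N:8]=[N:2]/[C:4](=O)[NH2:3]` and `[H]/[N:8]=[N:2]/[C:4](=O)[NH2:3]` share one backbone. C4 carries an oxygen and the amide nitrogen N3, C4 is joined to N2, and N2 is doubly bonded to N8. One thing differs: the group on N8. It is an amino group in the first molecule and a hydrogen in the second. I will call them the amino member and the hydrogen member.

Now the step. N3 has to move from C4 across to N8. N3-N8 forms and C4-N3 breaks. C4-N2 rises to a double bond. N2-N8 drops to a single bond. C4, N2, N8 and N3 form a ring of four atoms at the transition state. The products are `NN(N)N=C=O` and `NNN=C=O`, in that order. The varied group sits directly on an atom that gains a bond.

What does that group do to the barrier? The forecaster expected the amino group to raise it. It reasoned that the amino nitrogen would be conjugated through the nitrogen-nitrogen double bond to the carbonyl in the reactant. The forecaster thought this conjugation would be lost as N8 took on a third substituent. It argued that lone pairs would repel each other at a centre bearing three nitrogens. It reasoned that donation from the amino lone pair would make N8 less electrophilic toward N3. The forecaster concluded that the hydrogen member should have the lower barrier and guessed a definite size for the gap.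

Barriers are counted from the minimum at the reactant end of the path; unless something else is named they are given in electronic energy, in the gas phase, at ωB97M-V/def2-TZVP//B3LYP-D3(BJ)/def2-SVP. On the order of the two members, the blind forecast that the hydrogen member would have the lower barrier does not hold: the barrier in electronic energy above the minimum at the reactant end of the path at ωB97M-V/def2-TZVP//B3LYP-D3(BJ)/def2-SVP in the gas phase for the amino member, 66.1 kcal/mol, is lower than that for the hydrogen member, 70.7 kcal/mol. As for the size of the gap, the blind forecast of 4.0 kcal/mol for the gap by which the hydrogen member would lie below the other, both barriers taken in electronic energy above the minimum at the reactant end of the path at ωB97M-V/def2-TZVP//B3LYP-D3(BJ)/def2-SVP in the gas phase, came out 8.6 kcal/mol too large. Going from the hydrogen to the amino group on N8, the barrier in electronic energy above the minimum at the reactant end of the path at ωB97M-V/def2-TZVP//B3LYP-D3(BJ)/def2-SVP in the gas phase of the amino member lies 4.6 kcal/mol below that of the hydrogen member.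

Now I look at each transition state in turn. The bond orders are of Wiberg's kind, in the IAO basis and the charges are IAO charges, at B3LYP-D3(BJ)/def2-SVP. The group stands on N8. I want the progress of N3-N8 and C4-N3 at each saddle point. The mean share of their change in bond order that the two forming and breaking bonds have made at the transition state of the amino member, 62%, is larger than that at the transition state of the hydrogen member, 50%. Placed on the path, the transition state of the hydrogen member is central, and the transition state of the amino member is late.

How evenly do the bonds change? The synchronicity at the transition state of the hydrogen member, 0.77, is smaller than that at the transition state of the amino member, 0.84.

Next I go to the atom that carries the group. At N8, the charge on N8 at the transition state of the hydrogen member, -0.13 e, is more negative than that at the transition state of the amino member, 0.05 e. I check the two other atoms of the moving bonds as well: the two members are about the same in the charge on N3 and the charge on C4, all at the transition state.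

Where does each step end? I compare the two products with their reactants. The reaction energy in electronic energy between the minima at the two ends of the path at ωB97M-V/def2-TZVP//B3LYP-D3(BJ)/def2-SVP in the gas phase for the amino member, 45.8 kcal/mol, is higher than that for the hydrogen member, 27.4 kcal/mol.

One question remains. Does the barrier go along with the share of bond change made at the transition state?

In this pair the lower barrier in electronic energy above the minimum at the reactant end of the path at ωB97M-V/def2-TZVP//B3LYP-D3(BJ)/def2-SVP in the gas phase goes with the larger mean share of their change in bond order that the two forming and breaking bonds have made at the transition state.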